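The azide `C[Si](C)(C)[N:6]=[N+:5]=[N-:2]` carries a silyl group on N6, and its other end is N2. It adds across the double bond of either `[CH2:7]=[CH:8]C1CC1` or `[CH2:7]=[CH:8]COC`. In each alkene the methylene end is C7 and the inner carbon is C8, and the one group that varies sits on C8. That atom gains a bond: N2-C8 forms, N6-C7 forms, and a ring closes through N6, N5, N2, C8 and C7. In the cyclopropyl member the three-membered ring is bonded straight to C8. In the methoxymethyl member a saturated carbon stands between C8 and the oxygen.

Which group should help the addition? From the structures the forecaster reasoned that the bent bonds of the ring would overlap with the double bond. That overlap should raise the donor orbital of the alkene and should stabilise the positive charge expected to build on C8. The forecaster thought that the saturated carbon would insulate the double bond from the oxygen, and that the methoxymethyl group would behave as an ordinary alkyl group. The forecaster concluded that the cyclopropyl member would have the lower barrier, and it guessed a size for the gap.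

The level is ωB97M-V/def2-TZVP//B3LYP-D3(BJ)/def2-SVP in the gas phase and the energies are given in electronic energy, unless something else is named; a barrier is counted from the separated molecules. On the direction of the effect, the blind forecast that the cyclopropyl member would have the lower barrier does not hold: the barrier in electronic energy above the separated molecules at ωB97M-V/def2-TZVP//B3LYP-D3(BJ)/def2-SVP in the gas phase for the methoxymethyl member, 22.3 kcal/mol, is lower than that for the cyclopropyl member, 24.2 kcal/mol. The blind forecast of 1.5 kcal/mol for the gap by which the cyclopropyl member would lie below the other, both barriers taken in electronic energy above the separated molecules at ωB97M-V/def2-TZVP//B3LYP-D3(BJ)/def2-SVP in the gas phase, came out 3.4 kcal/mol too large. As computed, the barrier in electronic energy above the separated molecules at ωB97M-V/def2-TZVP//B3LYP-D3(BJ)/def2-SVP in the gas phase of the cyclopropyl member lies 1.9 kcal/mol above that of the methoxymethyl member.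

With the barriers settled, what sits at the atom that carries the group? For the atoms of each transition state, the bond orders are of Wiberg's kind, in the IAO basis and the charges are IAO charges, at B3LYP-D3(BJ)/def2-SVP. The question starts at C8, the atom bearing the varied group. In the calculation, the charge on C8 at the transition state of the methoxymethyl member, -0.16 e, is more negative than that at the transition state of the cyclopropyl member, -0.13 e.

Next come the two new bonds, N2-C8 and then N6-C7, and the other atoms they join. How far has each bond come, and how evenly do the two move? Across these measures, the two members are about the same in the mean share of their change in bond order that the two forming bonds have made, the charge on N6, the charge on N2, the charge on C7 and the synchronicity, all at the transition state.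

Where on the path does each saddle point stand? The transition state is early in both members.

What remains is where the step ends, with the ring closed. The reaction energy in electronic energy between the separate, relaxed molecules of the two sides at ωB97M-V/def2-TZVP//B3LYP-D3(BJ)/def2-SVP in the gas phase for the cyclopropyl member, -23.1 kcal/mol, is higher than that for the methoxymethyl member, -25.3 kcal/mol. One last comparison returns to the barriers, where the barrier in electronic energy above the separated molecules at B3LYP-D3(BJ)/def2-SVP in the gas phase for the methoxymethyl member, 16.6 kcal/mol, is lower than that for the cyclopropyl member, 18.6 kcal/mol.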